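Let us begin with what is drawn. The reactant `O=[C:2]1[NH:1]N[C:4](=O)[CH2:6]1` is a five-membered ring. It holds two neighbouring nitrogen atoms, each bearing a hydrogen, two carbonyl carbons, and one methylene carbon. N1 is bonded to the carbonyl carbon C2 and to the other nitrogen. C6 is the methylene carbon and sits between the two carbonyl carbons C2 and C4. C4 carries its own oxygen and is bonded to the unlabelled nitrogen. On the product side we have `O=[C:2]=[CH2:6]` and `O=[C:4]1N[NH:1]1`. The atoms C2 and C6 leave with the oxygen on C2, and what remains is a three-membered ring of N1, the other nitrogen and C4.

We list the bond changes. N1-C4 forms. C6-C4 breaks, and N1-C2 breaks. The reacting atoms N1, C2, C6 and C4 make up a ring of four atoms at the transition state.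

Before we look at any number, we write down a forecast made from the structures alone. The forecaster reasoned that N1 would swing toward the carbonyl carbon C4 as the opening move, since it judged the addition of a nitrogen to a carbonyl carbon to be a cheap motion. It expected C6-C4 to lengthen only once the contact between N1 and C4 had come a good way. The forecaster concluded that the single transition state would join two distinct phases of motion, so that the path would run in two stages. The forecaster argued that a comfortable ring with two amide groups would be traded for costly fragments, so the transition state should lie late, with the small ring almost closed. On the same grounds it expected a high barrier.

Now we walk the path. Two conventions go on the board: the level is B3LYP-D3(BJ)/def2-SVP in the gas phase and the energies are given in electronic energy, unless something else is named; a barrier is counted from the minimum at the reactant end of the path; and the charges are IAO charges and the bond orders are of Wiberg's kind, in the IAO basis.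

We stop at a point in the opening part of the stretch and look at all three bonds around C4 and N1: at 25% of the stretch of the path in which the bonds change the electronic energy at B3LYP-D3(BJ)/def2-SVP in the gas phase is 71.2 kcal/mol above the minimum at the reactant end of the path, with N1-C4 at 1.94 Å (bond order 0.16), C6-C4 at 2.14 Å (0.62), N1-C2 at 1.43 Å (1.02).

Where does the top lie? The calculation places it plainly: the transition state comes at 51% of the stretch of the path in which the bonds change. The climb to it is a barrier in electronic energy above the minimum at the reactant end of the path at B3LYP-D3(BJ)/def2-SVP in the gas phase that comes to 96.7 kcal/mol. A single-point energy on the same geometry gives a barrier in electronic energy above the minimum at the reactant end of the path at ωB97M-V/def2-TZVP//B3LYP-D3(BJ)/def2-SVP in the gas phase that comes to 98.9 kcal/mol.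

Next we go to the product end of the stretch and look at the same three bonds again, with an eye on what still ties N1 to C2: at 99% of the stretch of the path in which the bonds change the electronic energy at B3LYP-D3(BJ)/def2-SVP in the gas phase is 80.3 kcal/mol above the minimum at the reactant end of the path, with N1-C4 at 1.38 Å (bond order 0.99), C6-C4 at 3.04 Å (0.01), N1-C2 at 2.20 Å (0.15).

Do the two breaking bonds go as a pair? In the calculation, along the path N1-C2 lags behind C6-C4.

What became of the forecast goes in the last corner of the board. On the height of the climb, the blind forecast of 66.0 kcal/mol for the barrier in electronic energy above the minimum at the reactant end of the path at B3LYP-D3(BJ)/def2-SVP in the gas phase was 30.7 kcal/mol too low. The blind forecast that the transition state would be late does not hold: judged by how far the bond changes have come, the transition state is central. As to the sequence at C4, the forecast that N1-C4 would change before C6-C4 along the path has the numbers leaning against it: the bond orders in the opening part of the stretch put C6-C4 ahead, though it does not lead by enough on every measure for a firm call. And for the form of the path as a whole, the forecast that the path would run in two stages does not hold: the path runs in one stage.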